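How high is the barrier of this palladium step, and what does the structure alone say about its course? The step is drawn as `[Pd+:5](<-[P:1](C(C)(C)C)(C(C)(C)C)C(C)(C)C)([c:6]1nc(N)nc2ncn(Cc3c(C(C)C)cc(c(c3)OC)OC)c21)<-[OH:4][B-:3]([c:2]1ccc(cc1)F)(O)O>>[Pd:5](<-[OH:4][B:3](O)O)([c:2]1ccc(cc1)F)(<-[P:1](C(C)(C)C)(C(C)(C)C)C(C)(C)C)[c:6]1nc(nc2ncn(Cc3cc(c(cc3C(C)C)OC)OC)c12)N`. The source of both energies and geometries is the neural network potential OrbMol v2. At the start, the arrows mark P1 and O4 as donors that give both electrons to Pd5, while C6 is joined to the metal by an ordinary bond. C6 is a ring carbon of an aminopurine, and a ring nitrogen of that purine carries a benzyl group with an isopropyl and two methoxy substituents on its benzene ring. P1 belongs to tri-tert-butylphosphine. B3 holds O4, two hydroxy groups and C2, which is the ring carbon of a phenyl group with fluorine at the para position. Pd5 bears a positive charge and B3 a negative one, and the end drawing carries neither charge. At the start C2 is bound to B3 and already reaches the fourth site on Pd5. C2 leaves B3 for Pd5. The step is an aryl transfer from boron to palladium (a transmetalation). In the end drawing, B3 holds three oxygen atoms and O4 remains a donor on Pd5, which now also carries C2, C6 and P1.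

The drawing leaves several questions open. How do the four atoms on Pd5 lie at the saddle point, how far has C2 travelled by then, and what do the bonds around it do meanwhile? At the transition state the four atoms on Pd5 pair off, C2 across from P1 and O4 across from C6. At the saddle point Pd5-C2 measures 2.16 Å; it is 2.41 Å in the form it leaves and 2.04 Å in the form it reaches. C2-B3 is 1.64 Å in the form it leaves and 1.96 Å at the transition state. B3-O4 goes from 1.54 Å through 1.47 Å at the saddle point to 1.39 Å. The bonds that stay in place on the metal come next, taken in turn across the three points. In the form it leaves Pd5-O4 is 2.15 Å, at the transition state 2.17 Å. Pd5-C6 moves from 1.96 Å in the form it leaves to 1.97 Å at the saddle and to 1.97 Å in the form it reaches. At the transition state Pd5-P1 is 2.44 Å; it is 2.37 Å in the form it leaves and 2.50 Å in the form it reaches. The angle C6-Pd5-O4 passes from 167° in the form it leaves to 164° at the transition state and to 164° in the form it reaches. The potential imitates ωB97M-V with def2-TZVPD. What, then, do the energies give for this step and for its final form? Energies are gas-phase electronic energy, measured from the first minimum, save where noted. The step has a 9.5 kcal/mol barrier in electronic energy and a free energy barrier of 8.8 kcal/mol at 298 K (low modes after Grimme). The path was followed from one starting conformer. Counted from the start, the final form is 4.4 kcal/mol lower in electronic energy. In free energy at 298 K, the end minus the start is -7.1 kcal/mol. The final form faces 13.9 kcal/mol in electronic energy for the reverse step. Just this step of the cycle was calculated.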